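`[C@@]12([C@@H](CC[C@@]3([C@H]([C@@H]([C@](C=C)(C[C@H]1OC(C[N:2](CC)Cc1cccc(C)c1)=O)C)O)C)CCC(=O)[C@H]32)C)C.c1cc(F)ccc1[CH2:7][Br:1]`

As drawn, N2 in the substrate is an amine nitrogen with three carbon groups and no hydrogen: an ethyl group, a meta-methylbenzyl group, and a methylene that joins it to the carbonyl carbon of an ester group. C7 in the fluorobenzyl bromide is a methylene bearing Br1 and a para-fluorophenyl ring. The vinyl, hydroxyl and ketone groups of the substrate sit on neither reacting atom. The reaction reads `[C@@]12([C@@H](CC[C@@]3([C@H]([C@@H]([C@](C=C)(C[C@H]1OC(C[N:2](CC)Cc1cccc(C)c1)=O)C)O)C)CCC(=O)[C@H]32)C)C.c1cc(F)ccc1[CH2:7][Br:1]>>C=C[C@]1(C)C[C@@H](OC(=O)C[N@+:2](CC)(Cc2cccc(C)c2)[CH2:7]c2ccc(F)cc2)[C@]2(C)[C@H](C)CC[C@]3(CCC(=O)[C@H]32)[C@@H](C)[C@@H]1O.[Br-:1]`.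

Which bonds change? N2-C7 forms and C7-Br1 breaks. In the product, N2 carries four carbon groups and a positive formal charge, and Br1 stands apart as bromide. As drawn, the step is a displacement of halide from an alkyl halide by a tertiary amine.

What length does the breaking bond have on the reactant side? The calculation places C7-Br1 at 1.96 Å at the reactant end of the path.

How long are the two changing bonds at the transition state? They measure 1.99 Å for N2-C7 and 2.60 Å for C7-Br1 at the saddle. On the other side of the saddle point, the computed structure has an N2-C7 separation of 1.53 Å at the end of the path.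

How far has each bond changed at the transition state? For this question, the charges and the Wiberg bond orders were taken from GFN2-xTB. The structure carries a bond order of 0.36 for N2-C7 in the transition state and a bond order of 0.43 for C7-Br1.

Which partner gives electrons? The substrate has given up charge at the saddle point, and the fluorobenzyl bromide has taken up charge at the transition state.

That leaves the cost of the step.

The source of both geometries and energies is OrbMol v2 (a neural network potential).

Barriers start from the partners' complex, in gas-phase free energy (298 K, 1 atm, low modes after Grimme), if nothing else is said.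

How high is the climb to the saddle point? The calculation finds a 32.1 kcal/mol barrier. The path was followed from a single starting conformer. The potential was trained to match ωB97M-V in def2-TZVPD.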